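`COC(=O)C[N+:8](=[CH2:1])[O-:5].CO[CH:7]=[CH2:4]>>COC(=O)C[N:8]1[CH2:1][CH2:4][C@H:7](OC)[O:5]1`

`c1ccc([N+:8](=[CH2:1])[O-:5])cc1.CO[CH:7]=[CH2:4]>>CO[C@H:7]1[O:5][N:8](c2ccccc2)[CH2:1][CH2:4]1`

Taken from left to right as drawn, each of the two reactions is a 1,3-dipolar cycloaddition of a nitrone to an alkene.

The (methoxycarbonyl)methyl member and the phenyl member start from one alkene, methyl vinyl ether, with C4 as its bare methylene end and C7 as the carbon that bears the methoxy group. Each left-hand side holds that alkene and a nitrone as two separate molecules, and in each nitrone a methylene carbon, C1, is double-bonded to N8, which also bears O5. N8 carries a formal plus charge and O5 a formal minus charge. Each right-hand side is one neutral molecule with a saturated ring of five atoms: N8, C1, C4, C7 and O5. The right-hand side has two bonds that the left-hand side lacks: C1-C4 and O5-C7. C1-N8 drops to a single bond, and C4-C7 drops to a single bond. The formal charges are gone. The one group that is changed sits directly on N8, an atom whose bonds change, and it stands on N8 on the right-hand side as well. In the (methoxycarbonyl)methyl member it is a methylene carbon carrying a methyl ester, with that methylene between N8 and the ester carbonyl. In the phenyl member it is a benzene ring, joined to N8 through one ring carbon.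

The reaction energies compared come from the single level B3LYP-D3(BJ)/def2-SVP, for the gas phase; a difference of 1.0 kcal/mol or less is too close to call; above that, the lower reaction energy is the more negative or less positive one; for both members the reaction energy is taken between the separate, relaxed molecules of the two sides, right-hand side less left-hand side; the structures of reactants and products were optimised once, at B3LYP-D3(BJ)/def2-SVP, and their harmonic frequencies come from that level too; in the free energies the temperature is 298.15 K and each molecule is an ideal gas at 1 atm; a product that is one molecule has less free motion than the two reactants had, and only the free energy counts that loss of entropy.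

The (methoxycarbonyl)methyl member's reaction energy in electronic energy amounts to -40.4 kcal/mol, the phenyl member's to -41.1 kcal/mol, 0.7 kcal/mol from each other: no lower member is named.

The (methoxycarbonyl)methyl member has a reaction energy of -21.6 kcal/mol in free energy, the phenyl member one of -23.9 kcal/mol; the phenyl member's reaction energy is the lower of the two, by 2.3 kcal/mol.

Run the phenyl member's reaction forwards and the (methoxycarbonyl)methyl member's backwards, on paper: the energy of that exchange is the phenyl member's reaction energy less the (methoxycarbonyl)methyl member's.

The step from electronic energy to free energy changes the reaction energy of the (methoxycarbonyl)methyl member by +18.8 kcal/mol and that of the phenyl member by +17.2 kcal/mol; the difference reads -0.7 kcal/mol in electronic energy and -2.3 kcal/mol in free energy and so changes by 1.6 kcal/mol.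

Within the class (542 counted pairs from 654 reactions), one reaction energy shifts by 17.4 kcal/mol and a pair's difference by 0.5 kcal/mol (median sizes); in eight pairs out of ten the difference changes by 1.0 kcal/mol at most; of 389 pairs with a lower member in electronic energy, that member is still the lower in free energy in 361, the other one in none, and the call is too close in 28; the pairs counted for the class include this pair.

For a pair of the class that was not counted, the difference in electronic energy is kept as the estimate in free energy, with 1.0 kcal/mol either way covering eight cases out of ten; of the 389 ranked pairs the ranking survives in 361; a difference changes by 0.5 kcal/mol in the median, a reaction energy on its own shifts by 17.4 kcal/mol: at least twice as much; the counts compare one setting with the other and give no verdict on the harmonic treatment.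

In this pair the difference changes by 1.6 kcal/mol, outside the rule's 1.0 kcal/mol; and a ranking is possible in free energy (the phenyl member lower) but not in electronic energy.

How often such an estimate holds was counted on some computed cases of the class; for further cases it may hold less often.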